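At the top of the climb, how far apart do the two ends of this chain stand? Let us put the step on the board and read it slowly: `C1COC([C:4](/[CH:7]=[CH:11]\[CH:1]=[CH:10]/[CH:3]=[CH2:9])=[CH2:5])O1>>C1COC(/[C:4]2=[CH:7]/[CH:11]=[CH:1]\[CH:10]=[CH:3]/[CH2:9][CH2:5]2)O1`. As drawn, from left to right, this step is an 8 pi electrocyclic ring closure of an octatetraene. The barrier is counted from the lowest conformer of the tetraene; the reactant end of the computed path is a coiled form of the chain that lies above that conformer, so a height counted from that end is smaller and is not the barrier of the reaction.

Now we walk along the drawing on the left. The open chain holds eight carbons, with one methylene end at C5 and the other at C9. Its four double bonds are C4-C5, C7-C11, C1-C10 and C3-C9. The drawing on the right holds an eight-membered ring. One bond forms, C9-C5. C4-C5, C11-C7, C10-C1 and C9-C3 each drop to a single bond, while C7-C4, C1-C11 and C3-C10 each rise to a double bond. C4 also carries a five-membered ring with two oxygens, attached through the carbon that stands between those oxygens. C4 is bonded directly to C5, one of the two atoms that must meet.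

That leaves us with several open questions. What separates the two ends at the saddle point? How far has the new bond come there, and have the bonds along the chain moved in step with it? Does the substituted end differ from the other in charge?

We start with the distance. The optimised structure has a C9-C5 distance of 2.37 Å at the transition state, to be set beside a C9-C5 distance of 1.53 Å at the product end of the path.

To follow each bond we need a scale: by bond order is meant the Wiberg bond order in the IAO basis, by charge the IAO charge, at B3LYP-D3(BJ)/def2-SVP. C9-C5 stands at 24% of its change in bond order at the transition state. Walking the chain from C5, we meet C4-C5 with a bond order of 1.55, C7-C4 with a bond order of 1.29 and C11-C7 with a bond order of 1.52. Then come C1-C11 with a bond order of 1.33 and C10-C1 with a bond order of 1.52. The walk ends at C9 with C3-C10 with a bond order of 1.32 and C9-C3 with a bond order of 1.57.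

What about the two ends themselves? The calculation assigns a charge of -0.26 e on C9 at the reactant end of the path, then a charge of -0.25 e on C9 at the transition state. Its counterpart has a charge of -0.26 e on C5 at the reactant end of the path, then a charge of -0.25 e on C5 at the transition state.

Where does this saddle point lie between the two drawings? The transition state is early.

Only now do we turn to energies, and we fix the convention: the setting, unless another is named: enthalpy, ωB97M-V/def2-TZVP//B3LYP-D3(BJ)/def2-SVP, the gas phase, with a barrier measured from the reactant at its lowest located minimum. How high is the climb? The calculation gives a barrier of 12.5 kcal/mol in enthalpy above the reactant at its lowest located minimum at ωB97M-V/def2-TZVP//B3LYP-D3(BJ)/def2-SVP in the gas phase. And where does the step end? The closure comes with a reaction energy of -17.6 kcal/mol in enthalpy between the reactant and the product, each at its lowest located minimum at ωB97M-V/def2-TZVP//B3LYP-D3(BJ)/def2-SVP in the gas phase.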